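Start with what sits on the reacting atoms in this reaction: `CC[S:2]([CH2:7][CH3:1])=[N:6]C(=O)CC#N>>[CH2:1]=[CH2:7].CC[S:2][NH:6]C(=O)CC#N`. Sulfur S2 carries two ethyl groups, and one of them is labelled: C7 is its methylene carbon, bonded to S2, and C1 is its methyl carbon, bonded to C7. Nitrogen N6 is drawn with a double bond to S2 and carries a cyanoacetyl group. The carbonyl carbon of that group is bonded directly to N6, and a methylene stands between that carbon and the cyano group. As drawn, from left to right, this step is a syn elimination of a sulfilimine over five centres, the nitrogen taking the beta hydrogen, giving an alkene and a sulfenamide.

What stands on each side? On the left you have one molecule, the sulfilimine `CC[S:2]([CH2:7][CH3:1])=[N:6]C(=O)CC#N`. On the right you have two, ethene `[CH2:1]=[CH2:7]` and the sulfenamide `CC[S:2][NH:6]C(=O)CC#N`. Which hydrogen is the beta hydrogen here? It is H1, one of the three on C1. Which bonds are new on the product side? H1-N6 forms, and it puts a hydrogen on a nitrogen that carries none as drawn on the left. Which bonds are gone? H1-C1 breaks, and C7-S2 breaks. What becomes of the two labelled carbons? C1-C7 rises to a double bond, and C1 and C7 are the two methylene ends of ethene. And the link between sulfur and nitrogen? It is drawn double on the left and single on the right.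

Both reaction energies are taken between the separate, relaxed molecules of the two sides, the reactant side's energy being taken off the product side's; throughout this class one molecule becomes two; a single level serves throughout, B3LYP-D3(BJ)/def2-SVP in the gas phase, for geometries and harmonic frequencies too; each species counts as an ideal gas at 1 atm, 298.15 K; what is called the entropy term is minus the temperature times the change of entropy: plus where entropy is lost, minus where it is gained. For this step the calculation gives a reaction energy of 0.0 kcal/mol in electronic energy and of -12.2 kcal/mol in free energy: its correction is -12.2 kcal/mol. By itself the entropy term is -10.4 kcal/mol: each of the two products has translation and rotation of its own, where the one reactant had a single share; beside the entropy term stands -1.8 kcal/mol of zero-point energy and thermal enthalpy. For the 8,900 computed steps of whatever class in which one molecule becomes two, the largest with 27 non-hydrogen atoms, the corrections have -15.2 kcal/mol as their median, and four in five of them lie from -17.1 kcal/mol to -13.4 kcal/mol; for a step whose class is not counted, that gives the rule by the count of molecules: electronic reaction energy less 15.2 kcal/mol, margin 1.9 kcal/mol. The margin is too narrow for some kinds of splitting, though, which take off about 18 kcal/mol. The 95 steps counted for this class have their median correction at -13.7 kcal/mol, and four in five of the corrections lie between -15.0 kcal/mol and -13.3 kcal/mol; the step told here stands over that range. The reaction energy in free energy of a further step of this class is estimated as its electronic reaction energy less 13.7 kcal/mol, the margin being 1.3 kcal/mol (how far that range reaches from its median: at least four in five of the counted steps stay within that margin); what the margin covers is the correction's spread, not the error of a reaction energy. This step by the count of molecules: -15.2 kcal/mol, against -12.2 kcal/mol from the calculation, a gap of 3.0 kcal/mol, outside the count's margin of 1.9 kcal/mol. By the class's median, 0.0 kcal/mol less 13.7 kcal/mol, the estimate for this step is -13.7 kcal/mol: a gap of 1.5 kcal/mol to the computed -12.2 kcal/mol, outside the class's margin of 1.3 kcal/mol; of the two the class's rule lands nearer.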